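`FC(F)(F)[CH2:8][CH2:4][O:9][CH:1]=[O:5]`

Which bonds change when this ester comes apart, and what does that step come to?

The ring of atoms in which the bonds change has six members, H8, C8, C4, O9, C1 and O5, and it belongs to this reaction: `FC(F)(F)[CH2:8][CH2:4][O:9][CH:1]=[O:5]>>[OH:5][CH:1]=[O:9].FC(F)(F)[CH:8]=[CH2:4]`. As drawn, from left to right, this step is an ester pyrolysis (syn elimination of an acid from a carboxylic or carbonic ester).

On the left stands one molecule, `[O:5]=[CH:1][O:9][CH2:4][CH2:8]C(F)(F)F`, the formate ester of a trifluoropropanol. Its oxygen O9 links the formyl carbon C1 to the methylene carbon C4, and C8, the next carbon along the chain, bears the trifluoromethyl group and H8. C1 carries one hydrogen of its own, and O5 is its carbonyl oxygen. On the right stand two molecules: formic acid, `O=CO`, and the alkene `C=CC(F)(F)F`.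

H8-O5 is the new bond, and O5 is the hydroxyl oxygen of the acid. H8-C8 and C4-O9 are gone. C8-C4 rises to a double bond, and C4 is the methylene end of the alkene. O9-C1 rises to a double bond, C1-O5 drops to a single bond, and O9 is the carbonyl oxygen of the acid.

The class is one in which one molecule becomes two; a reaction energy here is the product side's energy less the reactant side's, taken between the separate, relaxed molecules of the two sides; geometries, harmonic frequencies and energies are all computed at B3LYP-D3(BJ)/def2-SVP in the gas phase; free energies are for ideal gases at 298.15 K, each species at 1 atm. This step's reaction energy: 23.0 kcal/mol in electronic energy, 7.7 kcal/mol in free energy; the correction is -15.3 kcal/mol. One molecule ends as two, so vibration has turned into free motion: the entropy term alone comes to -12.6 kcal/mol; beside the entropy term stands -2.7 kcal/mol of zero-point energy and thermal enthalpy. Whatever the class, over 8,144 computed steps in which one molecule becomes two, the largest with 24 non-hydrogen atoms, the middle one of the corrections is -15.1 kcal/mol; four in five stay between -17.1 kcal/mol and -13.3 kcal/mol; for a similar step of a class not counted here: take 15.1 kcal/mol off its electronic reaction energy; margin 2.0 kcal/mol. The margin is too narrow for some kinds of splitting, though, which take off about 18 kcal/mol. In this one class 226 steps are counted: median correction -14.9 kcal/mol, four fifths of them between -15.9 kcal/mol and -14.0 kcal/mol; this step's own correction lies inside that range. With the class known, take 14.9 kcal/mol off a further step's electronic reaction energy to get the one in free energy, with a margin of 1.0 kcal/mol, as far as that range reaches from the median; the two margins come from how far the corrections scatter; the error of the level itself is in neither. This step by the coarser rule: 7.9 kcal/mol, against 7.7 kcal/mol from the calculation, a gap of 0.2 kcal/mol, inside that rule's margin of 2.0 kcal/mol. Worked with the class's median, 23.0 kcal/mol less 14.9 kcal/mol comes to 8.1 kcal/mol, 0.4 kcal/mol from the computed 7.7 kcal/mol, inside the class's margin of 1.0 kcal/mol; here the coarser rule comes nearer.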